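Two bonds have to be made in `C[Si](C)(C)C[N:5]=[N+:8]=[N-:6].O=[N+]([O-])[CH:4]=[CH2:1]>>C[Si](C)(C)C[N:5]1[N:8]=[N:6][CH2:1][C@@H:4]1[N+](=O)[O-]`: N5-C4 and N6-C1. Nothing breaks outright as drawn. C4-C1 drops to a single bond, and N5-N8 drops to a single bond. The trimethylsilylmethyl group stays on N5 and the nitro group stays on C4. The new ring in the product holds five atoms: N5, N8, N6, C1 and C4.

As drawn, from left to right, this step is a 1,3-dipolar cycloaddition of an azide to an alkene.

Before I plan around a barrier for this step, I want to know which barrier is meant. How high is the saddle point above the starting materials? What happens to that height as further terms go into the energy? And where does the count begin?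

One convention carries what comes next: unless something else is named, barriers are counted from the separated molecules and given in electronic energy, in the gas phase, at ωB97M-V/def2-TZVP//B3LYP-D3(BJ)/def2-SVP. The calculation starts me off with a 14.4 kcal/mol barrier at ωB97M-V/def2-TZVP//B3LYP-D3(BJ)/def2-SVP in the gas phase, in electronic energy, above the separated molecules. Putting in the zero-point term brings a 15.8 kcal/mol barrier at ωB97M-V/def2-TZVP//B3LYP-D3(BJ)/def2-SVP in the gas phase, in electronic energy with zero-point energy, above the separated molecules. Enthalpy comes next, with a 15.0 kcal/mol barrier at ωB97M-V/def2-TZVP//B3LYP-D3(BJ)/def2-SVP in the gas phase, in enthalpy, above the separated molecules. For free energy I read a 29.2 kcal/mol barrier at ωB97M-V/def2-TZVP//B3LYP-D3(BJ)/def2-SVP in the gas phase, in free energy (harmonic, 1 atm), above the separated molecules. A separate treatment of the low modes gives a 29.8 kcal/mol barrier at ωB97M-V/def2-TZVP//B3LYP-D3(BJ)/def2-SVP in the gas phase, in free energy (low modes after Grimme, 1 atm), above the separated molecules.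

A standard state is the reference concentration assigned to every species when a free energy is quoted, and for dissolved molecules that reference is a fixed molarity. Taken at that reference, the harmonic treatment comes to a 27.3 kcal/mol barrier at ωB97M-V/def2-TZVP//B3LYP-D3(BJ)/def2-SVP in the gas phase, in free energy (harmonic, 1 M), above the separated molecules. The low-mode treatment at that reference comes to a 27.9 kcal/mol barrier at ωB97M-V/def2-TZVP//B3LYP-D3(BJ)/def2-SVP in the gas phase, in free energy (low modes after Grimme, 1 M), above the separated molecules.

Each barrier so far starts from the two molecules apart. They can also meet before reacting. From that meeting point I read a 19.8 kcal/mol barrier at ωB97M-V/def2-TZVP//B3LYP-D3(BJ)/def2-SVP in the gas phase, in electronic energy, above the complex of the two partners. In free energy, the same saddle point stands at a 22.5 kcal/mol barrier at ωB97M-V/def2-TZVP//B3LYP-D3(BJ)/def2-SVP in the gas phase, in free energy (harmonic, 1 atm), above the complex of the two partners. How far apart are the two zeros? Counted from the complex of the two partners the barrier in electronic energy at B3LYP-D3(BJ)/def2-SVP in the gas phase is 8.8 kcal/mol higher than counted from the separated molecules. One caution: in a basis of this size each partner borrows the other's basis functions once the two are close, which lowers the complex and the transition state by a few kcal/mol against the separated molecules (basis-set superposition).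

Now for where the step leads. The step has a reaction energy of -23.6 kcal/mol at B3LYP-D3(BJ)/def2-SVP in the gas phase, in electronic energy, between the minima at the two ends of the path. It also has a reaction energy of -28.3 kcal/mol at ωB97M-V/def2-TZVP//B3LYP-D3(BJ)/def2-SVP in the gas phase, in electronic energy, between the minima at the two ends of the path.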